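What sits on or next to the reacting atoms? In `C/[N+:3]([O-:5])=[CH:4]/C1CC1` a methyl group sits on N3, which bears a formal positive charge; O5 bears a formal negative charge; and C4 carries one hydrogen and a cyclopropyl ring. In `N#CC[C:9]#[CH:8]` C8 is the terminal alkyne carbon with its hydrogen, and C9 carries a methylene group that ends in a cyano group.

What do these two molecules give? The product is `C[N:3]1[O:5][CH:8]=[C:9](CC#N)[C@@H:4]1C1CC1`.

As drawn, from left to right, this step is a 1,3-dipolar cycloaddition of a nitrone to an alkyne.

Which bonds are new on the product side? Two bonds form, C4-C9 and O5-C8. They close a five-membered ring made of N3, O5, C8, C9 and C4.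

Which bonds are gone? As drawn, none breaks outright. C4-N3 drops to a single bond, and C9-C8, triple in the alkyne, stands as a double bond in the product.

What has become of the formal charges and of C4? N3 and O5 carry no formal charge in the product. C4 now has four single bonds, to N3, C9, its hydrogen and the cyclopropyl ring, and it is a stereocentre drawn with one configuration.

Electronic energies in the gas phase are used throughout; a reaction energy is the difference between the separate, relaxed molecules of the two sides; the geometries come from B3LYP-D3(BJ)/def2-SVP and stay the same at both levels.

This step's reaction energy is -49.3 kcal/mol at M06-2X/def2-TZVP and -52.3 kcal/mol at ωB97M-V/def2-TZVP: the reaction energy shifts by -3.0 kcal/mol.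

Within the class, over 416 counted steps, the shift has a median of -2.8 kcal/mol, eight of ten from -3.7 kcal/mol to -1.9 kcal/mol; this step is among those counted and lies inside that span.

As to a further step of the class, the reaction energy at ωB97M-V/def2-TZVP is estimated as the one at M06-2X/def2-TZVP less 2.8 kcal/mol, give or take 0.9 kcal/mol (how far the span above reaches from its median); the margin tells how well the one level can stand in for the other in this class, not how accurate either is.

Worked on this step, -49.3 kcal/mol less 2.8 kcal/mol makes -52.1 kcal/mol; the value computed at ωB97M-V/def2-TZVP is -52.3 kcal/mol, 0.2 kcal/mol away, inside the margin.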